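`C=[C:2](/[CH:6]=[CH:4]\C)[NH:8]C`

Start with the bonds, class. N8-C4 forms, and that is the only new bond of this step. Beside it, C6-C4 drops to a single bond. Write the reaction out with its labels and you see it at once: `C=[C:2](/[CH:6]=[CH:4]\C)[NH:8]C>>C=[C:2]1[CH-:6][C@@H:4](C)[N@@H+:8]1C`.

What do you read off the drawing? In `C=[C:2](/[CH:6]=[CH:4]\C)[NH:8]C` the nitrogen N8 sits on C2 and carries a hydrogen and a methyl group. C2 is joined to C6, and C6 to C4, which holds a methyl group of its own. N8 is joined to C2 already, so a ring closes when it reaches C4. Count the ring in the drawn product `C=[C:2]1[CH-:6][C@@H:4](C)[N@@H+:8]1C`: four atoms, namely N8, C2, C6 and C4. Look at the formal charges too. The nitrogen is drawn with a plus, C6 with a minus, and the methylene group on C2 stays outside the ring.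

Where were the structures found? The saddle point and the minima on both sides of it were optimised at B3LYP-D3(BJ)/def2-SVP, and every other level here is a single point on those structures.

Now you need an energy, and a convention comes with it: unless something else is named, an energy here is an electronic energy at B3LYP-D3(BJ)/def2-SVP in the gas phase, and a barrier is counted from the minimum at the reactant end of the path.

How high is the barrier at each level? How far does the number differ when you change the level? Take the barriers one level after another: with the saddle point and the minima on both sides kept as optimised at B3LYP-D3(BJ)/def2-SVP, the barrier in electronic energy above the minimum at the reactant end of the path in the gas phase comes to 65.0 kcal/mol at B3LYP-D3(BJ)/def2-SVP, 65.3 kcal/mol at B3LYP/def2-SVP, 65.7 kcal/mol at M06-2X/def2-TZVP and 64.4 kcal/mol at ωB97M-V/def2-TZVP.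

What does the dispersion term do here? You have the answer in one clause: at B3LYP-D3(BJ)/def2-SVP, in electronic energy, the D3(BJ) dispersion term moves the barrier, counted from the minimum at the reactant end of the path, by 0.3 kcal/mol, which counts as about the same.

Next come the two levels with the other basis set, each held against the level of the geometries. For the one, set against B3LYP-D3(BJ)/def2-SVP, M06-2X/def2-TZVP//B3LYP-D3(BJ)/def2-SVP moves the barrier, counted from the minimum at the reactant end of the path, by 0.7 kcal/mol, which counts as about the same, both in electronic energy in the gas phase. For the other, set against B3LYP-D3(BJ)/def2-SVP, ωB97M-V/def2-TZVP//B3LYP-D3(BJ)/def2-SVP moves the barrier, counted from the minimum at the reactant end of the path, by 0.6 kcal/mol, which counts as about the same, both in electronic energy in the gas phase.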